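On seeing `C[Si](C)(C)[N:9]=[N+:2]=[N-:4].Clc1cccc([C:8]#[CH:3])c1>>C[Si](C)(C)[n:9]1[n:2][n:4][c:8](-c2cccc(Cl)c2)[cH:3]1`, the forecaster thought of the cost of bending. The azide chain and the alkyne should both lose their linearity, and the alkyne would have to bend.

As drawn, from left to right, this step is a 1,3-dipolar cycloaddition of an azide to an alkyne.

Partner A is `C[Si](C)(C)[N:9]=[N+:2]=[N-:4]`, which bears N2, N4 and N9, and partner B is `[CH:3]#[C:8]c1cccc(Cl)c1`, which bears C3 and C8.

What can be read off the drawing? In the product N9 still carries the trimethylsilyl group, C8 carries the chlorinated aryl ring and C3 keeps its hydrogen. Two bonds form, N9-C3 and N4-C8, and they close a ring of five atoms. N2 stands between N9 and N4 in that ring.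

How high should the climb be? The forecaster reasoned that this bending would be paid for in the barrier. The forecaster assumed a weakly bound complex as the start. The free energy should also carry the loss of rotation and translation.

Which of the two new bonds should stand shorter at the transition state? The forecaster reasoned that the silyl group on N9 would make that bond longer and later than the other. The aryl ring on C8 should conjugate with the forming bond and stabilise developing charge there. The forecaster concluded that N4-C8 would be the shorter of the two.

Where on the path should the saddle point lie? The forecaster expected a strongly exergonic reaction with bonds only partly formed at the saddle point. The forecaster concluded that the transition state would sit early.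

What does the calculation find between the two ends? It locates a transition state with a single imaginary frequency of 447i cm-1. The reacting atoms there form a ring of five atoms: N9, N2, N4, C8 and C3.

How close have the atoms come at that point? The optimised structure has N9-C3 at 2.11 Å at the transition state. The forecast of 2.30 Å for N9-C3 turned out 0.19 Å too long. The same structure shows N4-C8 at 2.23 Å. The forecast of 2.20 Å for N4-C8 turned out 0.03 Å too short, which counts as a hit. Of the pair, N4-C8 at the transition state, 2.23 Å, is longer than N9-C3, 2.11 Å. The forecast that N4-C8 would be the shorter of the two does not hold. For the finished ring the calculation has N9-C3 at 1.36 Å at the product end of the path and N4-C8 at 1.37 Å.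

How much of each bond exists at the saddle point? The charges are IAO charges and the bond orders are of Wiberg's kind, in the IAO basis, at B3LYP-D3(BJ)/def2-SVP. The structure shows N9-C3 with a bond order of 0.33 at the transition state and N4-C8 with a bond order of 0.28. Along the azide chain and the alkyne it shows N9-N2 with a bond order of 1.49, N2-N4 with a bond order of 2.12 and C3-C8 with a bond order of 2.47. Measured on the way to the product, N9-C3 has covered 25% of the way to its product bond order, and N4-C8 has covered 22% of the way to its product bond order. On average the two forming bonds stand at 24% of their change in bond order. The blind forecast that the transition state would be early holds: the saddle point is early.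

How evenly do the two new bonds share the work? N9-C3 and N4-C8 are about equally far along at the transition state, with a synchronicity of 0.93 at the transition state.

Is there a stop along the way? The path runs in one stage.

Which pair of frontier orbitals lies nearer in energy? The gap from the HOMO of partner B to the LUMO of partner A at B3LYP-D3(BJ)/def2-SVP, 6.7 eV, is larger than the gap from the HOMO of partner A to the LUMO of partner B at B3LYP-D3(BJ)/def2-SVP, 5.7 eV.

What does all this cost in energy? The setting, unless another is named: free energy (low modes after Grimme, 1 atm), ωB97M-V/def2-TZVP//B3LYP-D3(BJ)/def2-SVP, the gas phase, with a barrier measured from the complex of the two partners. The step as a whole carries a -57.5 kcal/mol reaction energy between the minima at the two ends of the path, in free energy (low modes after Grimme, 1 atm) at ωB97M-V/def2-TZVP//B3LYP-D3(BJ)/def2-SVP in the gas phase. The reshaping of the partners comes next. The electronic distortion energy of partner A at B3LYP-D3(BJ)/def2-SVP in the gas phase, 19.5 kcal/mol, is larger than that of partner B, 10.3 kcal/mol. Against that cost the calculation sets an electronic interaction energy of -12.9 kcal/mol between the two distorted partners at the transition state at B3LYP-D3(BJ)/def2-SVP in the gas phase. The 19.5 kcal/mol of electronic energy to distort partner A, the 10.3 kcal/mol of electronic energy to distort partner B and the electronic interaction energy of -12.9 kcal/mol between them add up to the barrier of 16.9 kcal/mol in electronic energy above the separated molecules at B3LYP-D3(BJ)/def2-SVP in the gas phase.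

The climb itself comes out as a barrier that comes to 28.5 kcal/mol above the complex of the two partners, in free energy (low modes after Grimme, 1 atm) at ωB97M-V/def2-TZVP//B3LYP-D3(BJ)/def2-SVP in the gas phase. The blind forecast of 27.0 kcal/mol for the barrier in free energy (low modes after Grimme, 1 atm) above the complex of the two partners at ωB97M-V/def2-TZVP//B3LYP-D3(BJ)/def2-SVP in the gas phase turned out 1.5 kcal/mol too low, which counts as a hit.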